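`C[CH:8]=[N+:2]=[N-:3].C[C:6]#[C:4]C1OCCO1`

The diazo carbon C8 carries a methyl group and one hydrogen; it is bonded to N2, which is bonded to the terminal N3. The alkyne is internal: C6 carries a methyl group, and C4 carries a dioxolane ring, attached through its acetal carbon. The reaction as drawn is `C[CH:8]=[N+:2]=[N-:3].C[C:6]#[C:4]C1OCCO1>>C[C@H:8]1[N:2]=[N:3][C:4](C2OCCO2)=[C:6]1C`. As drawn, from left to right, this step is a 1,3-dipolar cycloaddition of a diazo compound to an alkyne. Two bonds form, C8-C6 and N3-C4, and they close a ring through C8, N2, N3, C4 and C6. In the product C8-N2 drops to a single bond and C6-C4 drops to a double bond.

From these structures the forecaster expected a sluggish addition, since neither alkyne substituent would act as a real acceptor. It reasoned that an internal alkyne should react slower still, and that the acetal ring at C4 should hinder the approach of N3. The forecaster thought diazo compounds high in energy. It reasoned that trading the second pi bond of the alkyne and the cumulated pi system of the dipole for two sigma bonds should make the step strongly downhill. It expected the closing of the ring to temper that drop.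

The energies now need a stated convention. The setting, unless another is named: electronic energy, ωB97M-V/def2-TZVP//B3LYP-D3(BJ)/def2-SVP, the gas phase, with a barrier measured from the complex of the two partners. At the transition state the reacting atoms form a ring of five atoms. The calculation gives a barrier of 19.8 kcal/mol at ωB97M-V/def2-TZVP//B3LYP-D3(BJ)/def2-SVP in the gas phase, in electronic energy, above the complex of the two partners. On the height of this saddle point: the blind forecast of 19.0 kcal/mol for the barrier in electronic energy above the complex of the two partners at ωB97M-V/def2-TZVP//B3LYP-D3(BJ)/def2-SVP in the gas phase proved 0.8 kcal/mol too low, which counts as a hit.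

Zero-point energy is the first term to include, and it brings a barrier of 20.2 kcal/mol at ωB97M-V/def2-TZVP//B3LYP-D3(BJ)/def2-SVP in the gas phase, in electronic energy with zero-point energy, above the complex of the two partners. At B3LYP-D3(BJ)/def2-SVP in the gas phase, electronic energy with zero-point energy in place of electronic energy moves the barrier, counted from the complex of the two partners, by 0.4 kcal/mol: the two values count as about the same. Enthalpy comes next, with a barrier of 19.1 kcal/mol at ωB97M-V/def2-TZVP//B3LYP-D3(BJ)/def2-SVP in the gas phase, in enthalpy, above the complex of the two partners. The harmonic free energy then gives a barrier of 22.6 kcal/mol at ωB97M-V/def2-TZVP//B3LYP-D3(BJ)/def2-SVP in the gas phase, in free energy (harmonic, 1 atm), above the complex of the two partners. At B3LYP-D3(BJ)/def2-SVP in the gas phase, free energy (harmonic, 1 atm) in place of electronic energy raises the barrier, counted from the complex of the two partners, by 2.8 kcal/mol. Treating the low modes after Grimme leads to a barrier of 21.7 kcal/mol at ωB97M-V/def2-TZVP//B3LYP-D3(BJ)/def2-SVP in the gas phase, in free energy (low modes after Grimme, 1 atm), above the complex of the two partners. At B3LYP-D3(BJ)/def2-SVP in the gas phase, free energy (low modes after Grimme, 1 atm) in place of electronic energy raises the barrier, counted from the complex of the two partners, by 1.9 kcal/mol.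

The standard state of a free energy for dissolved species is the reference concentration, stated per litre, at which each species is taken to be present. On this molar reference the harmonic treatment yields a barrier of 22.6 kcal/mol at ωB97M-V/def2-TZVP//B3LYP-D3(BJ)/def2-SVP in the gas phase, in free energy (harmonic, 1 M), above the complex of the two partners. The same reference with the Grimme treatment yields a barrier of 21.7 kcal/mol at ωB97M-V/def2-TZVP//B3LYP-D3(BJ)/def2-SVP in the gas phase, in free energy (low modes after Grimme, 1 M), above the complex of the two partners.

The step leads to the ring product `CC1=C(C2OCCO2)N=N[C@@H]1C`. The geometry level shows a reaction energy of -50.1 kcal/mol at B3LYP-D3(BJ)/def2-SVP in the gas phase, in electronic energy, between the minima at the two ends of the path. The step shows a reaction energy of -54.8 kcal/mol at ωB97M-V/def2-TZVP//B3LYP-D3(BJ)/def2-SVP in the gas phase, in electronic energy, between the minima at the two ends of the path. The blind forecast of -42.0 kcal/mol for the reaction energy in electronic energy between the minima at the two ends of the path at ωB97M-V/def2-TZVP//B3LYP-D3(BJ)/def2-SVP in the gas phase proved 12.8 kcal/mol too high.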